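In `N1(CCCC1)c1nc(nc2nc(NCc3ccccc3)[c:4]([Cl:5])nc12)NCCN.[O-:2][c:9]1ccc(F)cc1>>n1[c:4](c(NCc2ccccc2)nc2nc(NCCN)nc(c21)N1CCCC1)[O:2][c:9]1ccc(cc1)F.[Cl-:5]`, C4 of the substrate carries Cl5 and has a ring nitrogen on one side; on the other side stands a ring carbon that bears the benzylamino group. The core of the substrate is two fused six-membered rings with four ring nitrogens, and the ring without C4 bears a pyrrolidine ring and an aminoethylamino chain. In the 4-fluorophenoxide, O2 carries the formal negative charge and is bonded to C9, with the fluorine para to O2. Comparing the two sides of the drawing, one bond forms, C4-O2, and one breaks, C4-Cl5. In the product, C4 bears an aryloxy group in the place of chlorine, and the benzylamino group stands on the neighbouring carbon as before. The negative charge stands on O2 on the left side and on chloride on the right. The step is an attack by an anion on a halogen-bearing aromatic carbon.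

Several questions are open. How long are the forming and the breaking bond at the saddle point, and what are their bond orders? Which partner gives up charge there? How high does the barrier lie, and what is the energy of the whole step?

The reactant has C4-Cl5 at 1.75 Å at the path's reactant end, and the product has C4-O2 of length 1.36 Å at the end of the path. The computed structure between them has C4-O2 at 1.70 Å and C4-Cl5 at 1.86 Å at the transition state. Here, GFN2-xTB gave charges and Wiberg bond orders. The same structure shows C4-O2 with a bond order of 0.55 at the saddle and C4-Cl5 with a bond order of 0.79. The other bond at O2 is drawn single on both sides; the calculation finds C9-O2 with a bond order of 1.15. Which way does charge move between the partners? The 4-fluorophenoxide has given up charge at the transition state, and the substrate has taken up charge at the transition state.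

The energies remain. The origin of both geometries and energies is OrbMol v2, a neural network potential. For the energies, gas-phase free energy (Grimme's treatment of low modes, at 298 K and 1 atm) is meant, counted from the complex of both partners, save where noted. The calculation gives the step a barrier of 17.7 kcal/mol. For the whole step, the result is a reaction energy of -18.9 kcal/mol, from one end of the path to the other, with the products together as one complex. One starting conformer stands behind the barrier. The potential stands in for ωB97M-V in def2-TZVPD. The energy of the saddle point was lowered by three tenths of a kcal/mol, a shift fitted to DFT on like steps.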